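Which bonds, by atom label, have to be made and broken in `COC[CH2:3][OH:9].C1CC[C:8](=[O:4])C1>>COC[CH:3]=[O:9].C1CC[CH:8]([OH:4])C1`?

The step drawn here, read from left to right, is an uncatalysed transfer of two hydrogens from an alcohol to a carbonyl group.

Two bonds break, H3-C3 and O9-H9, and two form, H3-C8 and H9-O4. H3 is the hydrogen on carbon and H9 the hydrogen on oxygen. C3-O9 rises to a double bond, and C8-O4 drops to a single bond.

What carries the two hydrogens at the outset? The alcohol has its hydroxyl oxygen O9 on C3. Beside H3, C3 bears a second hydrogen and a methylene group, and that methylene group holds the methoxy oxygen.

What receives them? Cyclopentanone is a ring of five carbons. C8 is its carbonyl carbon, with O4 as the carbonyl oxygen and a ring methylene group on each side.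

What stands on the right of the arrow? The alcohol has become methoxyacetaldehyde, whose aldehyde group is made up of C3 and O9. The ketone has become cyclopentanol, where C8 bears the former H3 and O4 bears the former H9.

The geometries are those optimised in the gas phase, and a solvent model enters by single-point energies on them; the zero of every barrier is the separated molecules; all barriers rest on electronic energies from B3LYP-D3(BJ)/def2-SVP.

This step has a barrier of 25.8 kcal/mol in a conductor-like polarizable continuum model of acetonitrile and one of 25.7 kcal/mol in the SMD (solvation model based on density) continuum model of acetonitrile; that makes a shift of -0.1 kcal/mol.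

Taking the 249 counted steps of the class together, eight of ten shifts lie from -1.0 kcal/mol to -0.5 kcal/mol, around a median of -0.8 kcal/mol; this step, itself counted, lies above that span.

If a further step of this class is in question, its barrier in the conductor-like model of acetonitrile less 0.8 kcal/mol stands for the one in the SMD model of acetonitrile; the margin that goes with the estimate is 0.3 kcal/mol, the span's greatest distance from the median; no error of a continuum model is in that margin, only the spread of the shift.

Carried out on this step, the rule gives 25.8 kcal/mol less 0.8 kcal/mol, that is 25.0 kcal/mol, and the calculation in the SMD model of acetonitrile has 25.7 kcal/mol; the two lie 0.7 kcal/mol apart, outside the margin; without the 0.8 kcal/mol of the rule the gap is 0.1 kcal/mol, the smaller of the two: here the 0.8 kcal/mol takes the estimate further off. On the same geometries the more reliable ωB97M-V/def2-TZVP puts this step's gas-phase barrier 8.9 kcal/mol higher than B3LYP-D3(BJ)/def2-SVP does.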